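What could the forecaster see, and what not? The forecaster saw the structures and the bonds that change. It saw no computed energy and no computed length. The step as drawn is `CC[N+:5](=[CH2:3])[O-:9].C[C:8]#[C:6]c1ncco1>>CC[N:5]1[CH2:3][C:8](C)=[C:6](c2ncco2)[O:9]1`. As drawn, from left to right, this step is a 1,3-dipolar cycloaddition of a nitrone to an alkyne. Partner A is `[CH2:3]=[N+:5]([O-:9])CC`, which bears C3, N5 and O9, and partner B is `C[C:8]#[C:6]c1ncco1`, which bears C6 and C8. C3 carries two hydrogens and is doubly bonded to N5, which bears the ethyl group and O9. C8 carries the methyl group, and C6 carries the oxazole ring. C3-C8 and O9-C6 form, and a ring of five atoms closes.

Three things have to be known: how high the barrier is, how long the two new bonds are at the saddle point, and where on the path that saddle point lies. From the structures, the oxazole ring should extend conjugation with the triple bond and lower its empty orbital. That should narrow the gap to the filled orbital of partner A. The forecaster judged that the barrier would sit in the range usual for a dipole meeting a moderately activated alkyne. The forecaster reasoned, mistakenly, that the dipole carbon would carry the largest frontier-orbital coefficient, which in the filled orbital of a nitrone lies on the oxygen. It reasoned that C3-C8 would then be the more advanced bond, with O9-C6 the longer of the two. The forecaster pictured both distances as far from their final lengths and concluded that the transition state would be central along the path.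

Is there a genuine saddle point to talk about? The optimised structure has a single imaginary frequency of 396i cm-1. At the carbon end it has C3-C8 measuring 2.06 Å at the transition state. The forecast of 2.25 Å for C3-C8 turned out 0.19 Å too long. At the oxygen end one finds O9-C6 measuring 2.28 Å, and the forecast of 2.35 Å for O9-C6 turned out 0.07 Å too long, which counts as a hit. The finished ring has C3-C8 measuring 1.51 Å at the product end of the path and O9-C6 measuring 1.37 Å.

How high is the climb to this structure? The level is ωB97M-V/def2-TZVP//B3LYP-D3(BJ)/def2-SVP in the gas phase, the energies are given in electronic energy and a barrier is counted from the complex of the two partners, unless something else is named. A first test is the medium. In one polar continuum, the barrier, counted from the complex of the two partners, moves by 0.8 kcal/mol on the way from the gas phase into the SMD (solvation model based on density) continuum model of acetonitrile, at B3LYP-D3(BJ)/def2-SVP, in electronic energy: the two values count as about the same. In a nonpolar one, the barrier, counted from the complex of the two partners, moves by 0.6 kcal/mol on the way from the gas phase into the SMD (solvation model based on density) continuum model of toluene, at B3LYP-D3(BJ)/def2-SVP, in electronic energy: the two values count as about the same. Does the answer hang on the functional? With the saddle point and the minima on both sides kept as optimised at B3LYP-D3(BJ)/def2-SVP, the barrier in electronic energy above the complex of the two partners in the gas phase comes to 15.1 kcal/mol at B3LYP-D3(BJ)/def2-SVP, 20.1 kcal/mol at M06-2X/def2-TZVP, 15.0 kcal/mol at PBE0-D3(BJ)/def2-TZVP, 19.7 kcal/mol at ωB97X-D/def2-TZVP and 19.1 kcal/mol at ωB97M-V/def2-TZVP. The blind forecast of 14.0 kcal/mol for the barrier in electronic energy above the complex of the two partners at ωB97M-V/def2-TZVP//B3LYP-D3(BJ)/def2-SVP in the gas phase turned out 5.1 kcal/mol too low. The whole step comes with a reaction energy that comes to -44.4 kcal/mol between the minima at the two ends of the path, in electronic energy at ωB97M-V/def2-TZVP//B3LYP-D3(BJ)/def2-SVP in the gas phase.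

Where do the frontier orbitals of the two partners lie? Partner A has the HOMO of partner A at -6.1 eV at B3LYP-D3(BJ)/def2-SVP and the LUMO of partner A at -0.7 eV at B3LYP-D3(BJ)/def2-SVP. Partner B has the HOMO of partner B at -6.4 eV at B3LYP-D3(BJ)/def2-SVP and the LUMO of partner B at -1.0 eV at B3LYP-D3(BJ)/def2-SVP. Which pairing stands closer? The gap from the HOMO of partner B to the LUMO of partner A at B3LYP-D3(BJ)/def2-SVP, 5.7 eV, is larger than the gap from the HOMO of partner A to the LUMO of partner B at B3LYP-D3(BJ)/def2-SVP, 5.1 eV.

Does charge cross between the partners on the way up? By bond order is meant the Wiberg bond order in the IAO basis, by charge the IAO charge, at B3LYP-D3(BJ)/def2-SVP. Partner A has given up 0.07 e of charge at the transition state, and partner B has taken up 0.07 e of charge at the transition state. Atom by atom, the path runs from a charge of -0.50 e on O9 at the reactant end of the path to a charge of -0.42 e on O9 at the transition state.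

What remains is the position of the saddle point on the path, and for that the bonds themselves must be asked. The calculation assigns a bond order of 0.41 for C3-C8 and a bond order of 0.24 for O9-C6. In the motion across the saddle, of the stretching of the two forming bonds in the imaginary mode, C3-C8 makes up 81%. Along the path the bonds change in one stage. C3-C8 has made 41% of its change in bond order at the transition state, and O9-C6 has made 23% of its change in bond order. On average the two forming bonds stand at 32% of their change in bond order. The blind forecast that the transition state would be central does not hold: this is an early transition state.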